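Note to self, groups before anything else, straight off the drawing: `CC(=O)[C:1]#[N+:7][N-:2]C.N#C[C:6]#[C:5]C#N>>CC(=O)[c:1]1[n:7][n:2](C)[c:5](C#N)[c:6]1C#N`. The step drawn here, read from left to right, is a 1,3-dipolar cycloaddition of a nitrile imine to an alkyne.

The nitrile imine has three atoms in a row that matter here: C1, then N7, then N2. C1 carries an acetyl group, with the carbonyl carbon bonded directly to it, and its only other neighbour is N7. N2 carries a methyl group. As drawn, C1 and N7 share a triple bond, N7 holds the formal positive charge and N2 the formal negative charge. No hydrogen sits on any of these three atoms.

The alkyne has C5 and C6 joined by a triple bond, and each of these carbons carries one cyano group as its only substituent. The two ends are identical as drawn, so the labels C5 and C6 simply record which end meets which atom of the nitrile imine, and one ring product can be drawn.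

Two bonds form, both between the partners: C1-C6 joins the acetyl-bearing carbon to one alkyne carbon, and N2-C5 joins the methyl-bearing nitrogen to the other. No bond in the drawing breaks. Two bonds change in order: C1-N7, a triple bond in the nitrile imine, and C6-C5, a triple bond in the alkyne, each end up as bonds of the new ring.

The product has a five-membered ring of three carbons and two adjacent nitrogens, and it carries no formal charges. In it C1 bears the acetyl group, N2 the methyl group, and C5 and C6 one cyano group each.

On geometries from B3LYP-D3(BJ)/def2-SVP throughout: electronic energies in the gas phase, with barriers from the complex of the two partners. Counted from the separated molecules this step's barrier at B3LYP-D3(BJ)/def2-SVP is negative, -1.5 kcal/mol: the two first bind to a complex 8.3 kcal/mol below them, and the saddle point still lies below where they started; so the barriers here count from that complex. The depth of the complex is no sharp number here: in a double-zeta basis close partners borrow each other's basis functions, and that lowers both the complex and the transition state by a few kcal/mol against the separated molecules.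

At B3LYP-D3(BJ)/def2-SVP this step's barrier is 6.8 kcal/mol, at ωB97M-V/def2-TZVP 7.1 kcal/mol: a move by +0.3 kcal/mol. In its class, 153 steps computed alike, the same change comes to +1.8 kcal/mol in the median and to between +0.7 kcal/mol and +2.9 kcal/mol in eight of ten: this step lies under the lower end of that span. For a next step of this class computed alike: add the class's median to the barrier at B3LYP-D3(BJ)/def2-SVP and allow for 1.1 kcal/mol: in eight of ten or more of these steps the sum lay that near the barrier at ωB97M-V/def2-TZVP. This step's own sum, 8.6 kcal/mol, misses its barrier at ωB97M-V/def2-TZVP by 1.5 kcal/mol: more than the allowance; without the median added the miss is 0.3 kcal/mol; this step is one of the 153 steps counted.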